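The bonds that have to be made and broken lie between the labelled atoms of this reaction: `O=[C:4]1[CH2:3][C@@:2](c2ccccc2)(c2ccc(Cl)cc2)[O:9]1>>O=[C:4]=[O:9].Clc1ccc([C:2](c2ccccc2)=[CH2:3])cc1`. The step drawn here, read from left to right, is a loss of carbon dioxide from a beta-lactone ([2+2] cycloreversion to an alkene). The reactant is a neutral four-membered ring of C2, C3, C4 and O9. C4 is the carbonyl carbon of the lactone: it bears an unlabelled exocyclic oxygen through a double bond, and within the ring it is joined to the methylene carbon C3 and to the ring oxygen O9. O9 links C4 to C2, so the ester group lies inside the ring. C3 carries two hydrogens and has no other substituent. C2 is a quaternary carbon and a stereocentre: beyond its ring bonds to C3 and O9, it bears a phenyl ring and a second phenyl ring with chlorine at the para position. Two ring bonds break, and they stand opposite each other in the ring: C3-C4 breaks and C2-O9 breaks. The two remaining ring bonds stay in place, and each rises to a double bond: C3-C2 and O9-C4. No hydrogen changes its position, and neither aryl ring takes part in the bond changes. One molecule thus gives two neutral ones. C4 now bears two double bonds to oxygen in carbon dioxide, `O=C=O`. C2 and C3 are the new double bond of the alkene `[CH2:3]=[C:2](c1ccccc1)c1ccc(Cl)cc1`, in which C2 bears both aryl rings and is not a stereocentre, while C3 is a terminal methylene carbon. Both barriers are electronic energies in the gas phase, counted from the reactant at its lowest located minimum, on geometries from B3LYP-D3(BJ)/def2-SVP. This step's barrier reads 27.0 kcal/mol at B3LYP-D3(BJ)/def2-SVP and 23.1 kcal/mol at B3LYP-D3(BJ)/def2-TZVP, a move by -3.9 kcal/mol. Of its class 167 steps are computed alike: for them that move has a median of -3.1 kcal/mol, and eight of ten lie between -3.9 kcal/mol and -2.3 kcal/mol: this step lies at the lower edge of that span. The barrier at B3LYP-D3(BJ)/def2-SVP with the class's median added came within 0.8 kcal/mol of the barrier at B3LYP-D3(BJ)/def2-TZVP in eight of ten or more of these steps: allow for as much on a next step of the class. For this step too the sum came within the allowance: 23.9 kcal/mol, 0.8 kcal/mol from its barrier at B3LYP-D3(BJ)/def2-TZVP; taken as it is, the barrier at B3LYP-D3(BJ)/def2-SVP misses that at B3LYP-D3(BJ)/def2-TZVP by 3.9 kcal/mol; this step is one of the 167 steps counted. On the same geometries the more reliable ωB97M-V/def2-TZVP gives this step a barrier of 34.6 kcal/mol.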